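How high is the barrier of the step below, and how long are its two changing bonds at the transition state? The forecaster could see the structures and the bonds that change, and it could see no number of the calculation. The reaction as drawn is `Fc1ccc(cc1)CNC(c1c(C(F)(F)F)nn(C)c(=O)[c:8]1[O-:3])=O.[CH3:5][Cl:7]>>O=c1n(nc(C(F)(F)F)c([c:8]1[O:3][CH3:5])C(=O)NCc1ccc(cc1)F)C.[Cl-:7]`. The step is a substitution of halide by an aryloxide.

The substrate has a six-membered ring with two adjacent nitrogen atoms, and this ring carries a trifluoromethyl group, an amide group and a carbonyl group. O3 bears the formal negative charge and is bonded to the ring carbon C8. In the chloromethane, C5 is bonded to Cl7. O3-C5 forms and C5-Cl7 breaks.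

The forecaster pictured O3 attacking C5 opposite Cl7 in a single step. It reasoned that the main question was how poor a nucleophile O3 would be. The forecaster argued that the charge on O3 would spread over the ring and both carbonyl groups (a mistake for the ring carbonyl, which is cross-conjugated and cannot take that charge by resonance), with the trifluoromethyl group drawing off still more. The anion should therefore be more stabilized than a bare phenoxide. The forecaster expected that chloride would get no stabilization as it departed, so the step should be close to thermoneutral or uphill. It reasoned that such a weak nucleophile should face a clearly higher barrier than a phenoxide. The forecaster concluded that an uphill step should have a late transition state. It expected C5-Cl7 to be well stretched there and O3-C5 to be fairly advanced.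

The geometries and energies come from OrbMol v2, which is a neural network potential. Gas-phase electronic energy is meant, measured from the complex of the two partners, except where stated. The computation gives a barrier of 27.0 kcal/mol; the blind guess of 28.0 kcal/mol for the barrier ended up 1.0 kcal/mol too high. A single starting conformer lies behind the barrier.

The computed saddle point shows O3-C5-Cl7 at 172° at the saddle point. Bond orders (Wiberg) and charges are those of GFN2-xTB. Around C5, the transition state has a bond order of 0.47 for O3-C5 in the transition structure and a bond order of 0.38 for C5-Cl7. On the ring side, the same structure has a bond order of 1.30 for C8-O3. The substrate has given up charge at the transition state, and the chloromethane has taken up charge at the saddle point.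

Now the lengths. The product has O3-C5 at 1.44 Å in the path's last minimum. The saddle point has O3-C5 of length 1.85 Å at the transition state; the guess of 1.93 Å for O3-C5 lay 0.08 Å too long. On the side of the leaving chloride, the reactant has a C5-Cl7 separation of 1.80 Å at the reactant end. The computed saddle point has a C5-Cl7 length of 2.42 Å at the saddle, and the guess of 2.20 Å for C5-Cl7 ended up 0.22 Å too short. The potential was trained to match ωB97M-V/def2-TZVPD.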